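The cyanomethyl member: `N#CC[N:4]=[N+:8]=[N-:3].C1CC[C:5](=[CH2:1])C1>>N#CC[N:4]1[N:8]=[N:3][CH2:1][C:5]12CCCC2`. The methyl member: `C[N:4]=[N+:8]=[N-:3].C1CC[C:5](=[CH2:1])C1>>C[N:4]1[N:8]=[N:3][CH2:1][C:5]12CCCC2`. One class holds both reactions shown: taken from left to right as drawn, either one is a 1,3-dipolar cycloaddition of an azide to an alkene.

The alkene stays the same in both: a five-membered carbon ring with C5 as one of its atoms, joined by a double bond to the methylene carbon C1 outside the ring. The azide chain N4, N8, N3 is common too, with a positive formal charge on N8 and a negative one on N3. On the left-hand side of the cyanomethyl member and of the methyl member stand two separate molecules, an azide and that alkene. On the right-hand side of each stands one molecule with a new five-membered ring of N4, N8, N3, C1 and C5. C5 belongs to both rings there, as a spiro centre. Two bonds form: N4-C5 and N3-C1. N4-N8 drops to a single bond, and C5-C1 drops to a single bond. N8 and N3 carry no formal charge on the right-hand side. The one group changed is the one on N4: cyanomethyl in the cyanomethyl member, methyl in the methyl member. N4 is an atom whose bonds change, and the group sits directly on it on both sides: at the end of the azide chain on the left, on a ring nitrogen next to C5 and N8 on the right. In the cyanomethyl member, a methylene carbon is the atom on N4, and the cyano group is attached to that carbon, one atom away from N4.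

For both members the reaction energy is taken between the separate, relaxed molecules of the two sides, right-hand side less left-hand side; what is compared throughout is the electronic reaction energy at B3LYP-D3(BJ)/def2-SVP; the four numbers rest on the structures optimised in the gas phase; a difference of 1.0 kcal/mol or less is too close to call; above that, the lower reaction energy is the more negative or less positive one. In the gas phase the cyanomethyl member shows a reaction energy of -30.3 kcal/mol, the methyl member one of -27.8 kcal/mol: the cyanomethyl member is lower in reaction energy by 2.5 kcal/mol. The reaction energies in a conductor-like polarizable continuum model of toluene are -31.3 kcal/mol (the cyanomethyl member) and -28.9 kcal/mol (the methyl member); the difference comes to 2.4 kcal/mol, and the lower value belongs to the cyanomethyl member. Run the methyl member's reaction forwards and the cyanomethyl member's backwards, on paper: the energy of that exchange is the methyl member's reaction energy less the cyanomethyl member's. The cyanomethyl member's reaction energy shifts by -1.0 kcal/mol between the gas phase and the conductor-like model of toluene; the methyl member's shifts by -1.1 kcal/mol; the difference was +2.5 kcal/mol and becomes +2.4 kcal/mol: a change of 0.1 kcal/mol. For this class the count runs over 837 pairs, which draw on 758 reactions: by size, reaction energies shift by 0.5 kcal/mol in the median and differences change by 0.3 kcal/mol; eight in ten differences change by no more than 0.7 kcal/mol; a lower member can be named in the gas phase in 574 pairs: in the conductor-like model of toluene the same member is lower in 541, the other in none, and the call is too close in 33; the pairs counted for the class include this pair. For one more pair from the class, the difference in the gas phase is kept as the estimate in the conductor-like model of toluene, with 0.7 kcal/mol either way covering eight cases out of ten; the lower member stays the lower in 541 of 574 pairs that can be ranked; for a single reaction energy the median shift is 0.5 kcal/mol: above a difference's 0.3 kcal/mol, yet under twice that; whether the continuum model is right in itself, these counts do not say. For this pair the rule is off by 0.1 kcal/mol, a miss within the 0.7 kcal/mol that covers eight pairs in ten; in the gas phase as in the conductor-like model of toluene, the lower reaction energy belongs to the cyanomethyl member.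

How often such an estimate holds was counted on some computed cases of the class; for further cases it may hold less often.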